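`C[C@@:6]1(Oc2ccccc2)[CH2:5][CH:4]=[N:3]1>>C/[C:6](Oc1ccccc1)=[N:3]\[CH:4]=[CH2:5]`

`CC(=O)O[C@:6]1(C)[CH2:5][CH:4]=[N:3]1>>CC(=O)O/[C:6](C)=[N:3]/[CH:4]=[CH2:5]`

Taken from left to right as drawn, the one reaction is a four-electron ring opening of a 1-azetine and so is the other.

One group is swapped between the two structures: the phenoxy member has a phenoxy group on C6 where the acetoxy member has an acetoxy group. Both groups are tied to C6 through an oxygen. Past that oxygen, the phenoxy member carries a benzene ring and the acetoxy member a carbonyl carbon with its methyl group. On the left-hand side of each reaction stands a four-membered ring made of N3, C4, C5 and C6. N3 and C4 share the ring's double bond, C5 is a methylene, and C6 bears a methyl group and the changed group. On the right-hand side stands an open chain of the same four atoms, running C5, C4, N3, C6, with C5 as its methylene end. Between the two sides, C5-C6 breaks. C5-C4 rises to a double bond, N3-C6 rises to a double bond, and C4-N3 drops to a single bond. The changed group sits directly on C6 on both sides, so in each member it stands on an atom whose bonds change: on the left on a ring carbon joined to C5 and N3, on the right on a chain carbon double-bonded to N3.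

Two reaction energies within 1.0 kcal/mol of each other are too close to call; otherwise the more negative one is named as the lower; what is compared throughout is the electronic reaction energy in the gas phase; structures are not part of the comparison: reactants and products are those optimised at B3LYP-D3(BJ)/def2-SVP for both levels; for both members the reaction energy is taken between the reactant and the product, each at its lowest located minimum, right-hand side less left-hand side.

The phenoxy member has a reaction energy of -12.5 kcal/mol at M06-2X/def2-TZVP, the acetoxy member one of -6.9 kcal/mol: the phenoxy member is lower in reaction energy by 5.6 kcal/mol.

At ωB97M-V/def2-TZVP the reaction energy of the phenoxy member is -10.2 kcal/mol and that of the acetoxy member -4.7 kcal/mol; the two differ by 5.5 kcal/mol, with the phenoxy member the lower.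

The acetoxy member's reaction energy less the phenoxy member's equals the energy of an exchange on paper, in which the acetoxy member's reaction runs forwards and the phenoxy member's backwards.

Between M06-2X/def2-TZVP and ωB97M-V/def2-TZVP the shifts in reaction energy are +2.3 kcal/mol for the phenoxy member, +2.2 kcal/mol for the acetoxy member; the difference between the two changes by 0.1 kcal/mol, from +5.6 kcal/mol to +5.5 kcal/mol.

For 399 pairs from 336 reactions of the class, a pair's difference changes by a median of 0.2 kcal/mol, against 2.1 kcal/mol for a reaction energy alone, both as sizes; in eight pairs out of ten the change is 0.6 kcal/mol or less; ranking is possible at M06-2X/def2-TZVP for 296 pairs: at ωB97M-V/def2-TZVP the ranking comes out the same in 273, opposite in none, too close to call in 23; this pair is part of that count.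

Looking ahead to the next pair of this class, the difference at M06-2X/def2-TZVP serves as the estimate at ωB97M-V/def2-TZVP, to within 0.6 kcal/mol eight times out of ten; the lower member stays the lower in 273 of 296 pairs that can be ranked; single reaction energies are shifted at least twice as much, 2.1 kcal/mol against 0.2 kcal/mol in the median; the 0.6 kcal/mol reflects how the differences scatter, not how accurate either level is.

This pair: a change of 0.1 kcal/mol in the difference, within the 0.6 kcal/mol that covers eight pairs in ten; at M06-2X/def2-TZVP as at ωB97M-V/def2-TZVP, the lower reaction energy belongs to the phenoxy member.

How often such an estimate holds was counted on some computed cases of the class; for further cases it may hold less often.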